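I start with the ring as drawn: `C[C@@H:4]1[C:9](=[O:1])[CH2:6][CH:5]=[C:7]1Cc1ccccc1>>C/[CH:4]=[C:7](\Cc1ccccc1)[CH:5]=[CH2:6].[C-:9]#[O+:1]`. On the left, C4, C9, C6, C5 and C7 make a ring of five atoms. C9 is the carbonyl carbon, double-bonded to O1, with C4 on one side and C6 on the other. C4 carries a methyl group and one hydrogen. C6 is a methylene group. C7 carries a benzyl group and is double-bonded to C5, which carries one hydrogen. On the right, C9 and O1 stand alone as a separate molecule, and C4, C7, C5 and C6 form an open chain. So C4-C9 breaks and C6-C9 breaks. C4-C7 rises to a double bond, C5-C6 rises to a double bond, C9-O1 rises to a triple bond, and C7-C5 drops to a single bond.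

The step drawn here, read from left to right, is a cheletropic loss of carbon monoxide from a cyclic ketone to a diene.

Now the energy. The level is B3LYP-D3(BJ)/def2-SVP in the gas phase and the energies are given in electronic energy, unless something else is named; a barrier is counted from the reactant at its lowest located minimum. That level supplied the geometries: the saddle point and the minima on both sides were optimised there, and every other level is a single point on them. How high is the barrier? How far does the number differ from level to level? And what separates the two sides?

I commit to the geometry's own number: the calculation finds a barrier in electronic energy above the reactant at its lowest located minimum at B3LYP-D3(BJ)/def2-SVP in the gas phase that comes to 53.4 kcal/mol. I keep the geometries and stay with the same basis set. There I note a barrier in electronic energy above the reactant at its lowest located minimum at B3LYP/def2-SVP//B3LYP-D3(BJ)/def2-SVP in the gas phase that comes to 54.4 kcal/mol. Beside it I write a barrier in electronic energy above the reactant at its lowest located minimum at ωB97X-D/def2-SVP//B3LYP-D3(BJ)/def2-SVP in the gas phase that comes to 61.9 kcal/mol. Now I change the basis set. I note a barrier in electronic energy above the reactant at its lowest located minimum at ωB97X-D/6-311+G(d,p)//B3LYP-D3(BJ)/def2-SVP in the gas phase that comes to 58.5 kcal/mol. With that basis set I also write down a barrier in electronic energy above the reactant at its lowest located minimum at M06-2X/6-311+G(d,p)//B3LYP-D3(BJ)/def2-SVP in the gas phase that comes to 53.6 kcal/mol.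

Now the two sides, in the same order. I begin with a reaction energy in electronic energy between the separate, relaxed molecules of the two sides at B3LYP-D3(BJ)/def2-SVP in the gas phase that comes to 30.2 kcal/mol. I add a reaction energy in electronic energy between the separate, relaxed molecules of the two sides at B3LYP/def2-SVP//B3LYP-D3(BJ)/def2-SVP in the gas phase that comes to 26.6 kcal/mol. The list goes on with a reaction energy in electronic energy between the separate, relaxed molecules of the two sides at ωB97X-D/def2-SVP//B3LYP-D3(BJ)/def2-SVP in the gas phase that comes to 35.0 kcal/mol. Then I have a reaction energy in electronic energy between the separate, relaxed molecules of the two sides at ωB97X-D/6-311+G(d,p)//B3LYP-D3(BJ)/def2-SVP in the gas phase that comes to 29.8 kcal/mol. I close the list with a reaction energy in electronic energy between the separate, relaxed molecules of the two sides at M06-2X/6-311+G(d,p)//B3LYP-D3(BJ)/def2-SVP in the gas phase that comes to 25.4 kcal/mol.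

Back to the barrier. I take each shift in turn, in the same order of levels. Set against B3LYP-D3(BJ)/def2-SVP, ωB97X-D/def2-SVP//B3LYP-D3(BJ)/def2-SVP raises the barrier, counted from the reactant at its lowest located minimum, by 8.5 kcal/mol, both in electronic energy in the gas phase. I move on to the other basis set. Set against B3LYP-D3(BJ)/def2-SVP, ωB97X-D/6-311+G(d,p)//B3LYP-D3(BJ)/def2-SVP raises the barrier, counted from the reactant at its lowest located minimum, by 5.1 kcal/mol, both in electronic energy in the gas phase. One level remains. Set against B3LYP-D3(BJ)/def2-SVP, M06-2X/6-311+G(d,p)//B3LYP-D3(BJ)/def2-SVP moves the barrier, counted from the reactant at its lowest located minimum, by 0.2 kcal/mol, which counts as about the same, both in electronic energy in the gas phase.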